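`[CH:4]#[N+:3][NH-:1].CO/[CH:9]=[CH:7]/C`

The bonds change within a ring of five reacting atoms at the saddle point: N1, N3 and C4 from `[CH:4]#[N+:3][NH-:1]`, C7 and C9 from `C/[CH:7]=[CH:9]/OC`. In the first reactant the three atoms stand in a chain, N1 carrying the formal negative charge and one hydrogen, N3 the formal positive charge, C4 one hydrogen. In the second, C9 bears the methoxy group and C7 the methyl group, on opposite sides of the double bond as drawn. Two new bonds form, C4-C7 and N1-C9, and they join each end of the chain to one alkene carbon. C7-C9 drops to a single bond, and the drawn triple bond between C4 and N3 becomes a double bond. The product `CO[C@H]1NN=C[C@@H]1C` is a ring in which the carbon with the methoxy group stands next to the nitrogen that keeps its hydrogen.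

The saddle point and the minima on both sides were optimised at B3LYP-D3(BJ)/def2-SVP; every other level enters as a single point on those geometries. How high is the barrier at the geometry's own level, and by how much does the number differ when another level evaluates the same structures? For the energies, what follows is electronic energy at B3LYP-D3(BJ)/def2-SVP in the gas phase wherever nothing else is named, with each barrier counted from the separated molecules. The optimisation level yields a 6.6 kcal/mol barrier in electronic energy above the separated molecules at B3LYP-D3(BJ)/def2-SVP in the gas phase, and alongside it a reaction energy of -62.8 kcal/mol in electronic energy between the separate, relaxed molecules of the two sides at B3LYP-D3(BJ)/def2-SVP in the gas phase.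

The nearest relative by name is this level with its dispersion term left out. There the computed value is a 12.8 kcal/mol barrier in electronic energy above the separated molecules at B3LYP/def2-SVP//B3LYP-D3(BJ)/def2-SVP in the gas phase. Stated from the other side, at B3LYP-D3(BJ)/def2-SVP, in electronic energy, the D3(BJ) dispersion term lowers the barrier, counted from the separated molecules, by 6.3 kcal/mol. The corresponding energy of the step is a reaction energy of -56.3 kcal/mol in electronic energy between the separate, relaxed molecules of the two sides at B3LYP/def2-SVP//B3LYP-D3(BJ)/def2-SVP in the gas phase.

Next comes the change of basis set alone. The single points give an 8.5 kcal/mol barrier in electronic energy above the separated molecules at B3LYP-D3(BJ)/def2-TZVP//B3LYP-D3(BJ)/def2-SVP in the gas phase, with a reaction energy of -57.1 kcal/mol in electronic energy between the separate, relaxed molecules of the two sides at B3LYP-D3(BJ)/def2-TZVP//B3LYP-D3(BJ)/def2-SVP in the gas phase. Against the geometry's own level, in electronic energy in the gas phase, the change from B3LYP-D3(BJ)/def2-SVP to B3LYP-D3(BJ)/def2-TZVP//B3LYP-D3(BJ)/def2-SVP raises the barrier, counted from the separated molecules, by 2.0 kcal/mol.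

What does a change of functional on the original basis set do to the two numbers? The calculation finds a 6.3 kcal/mol barrier in electronic energy above the separated molecules at PBE0-D3(BJ)/def2-SVP//B3LYP-D3(BJ)/def2-SVP in the gas phase, beside a reaction energy of -71.7 kcal/mol in electronic energy between the separate, relaxed molecules of the two sides at PBE0-D3(BJ)/def2-SVP//B3LYP-D3(BJ)/def2-SVP in the gas phase. As a shift, in electronic energy in the gas phase, the change from B3LYP-D3(BJ)/def2-SVP to PBE0-D3(BJ)/def2-SVP//B3LYP-D3(BJ)/def2-SVP moves the barrier, counted from the separated molecules, by 0.2 kcal/mol, which counts as about the same.

The remaining level differs from the geometry's own in both respects. Its single points return a 9.4 kcal/mol barrier in electronic energy above the separated molecules at ωB97X-D/6-311+G(d,p)//B3LYP-D3(BJ)/def2-SVP in the gas phase and a reaction energy of -69.1 kcal/mol in electronic energy between the separate, relaxed molecules of the two sides at ωB97X-D/6-311+G(d,p)//B3LYP-D3(BJ)/def2-SVP in the gas phase. For this one saddle point, in electronic energy in the gas phase, the change from B3LYP-D3(BJ)/def2-SVP to ωB97X-D/6-311+G(d,p)//B3LYP-D3(BJ)/def2-SVP raises the barrier, counted from the separated molecules, by 2.8 kcal/mol.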